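Exam question: follow the anion through the step `COc1cccc([C:9](=O)[O:8][N-:1][C:5](=O)[CH3:7])c1>>COc1cccc([C:9](=O)[O-:8])c1.O=[C:5]=[N:1][CH3:7]` and state which bonds change, in what sequence, and how high the barrier is.

The formal negative charge stands on N1, and N1 carries two groups. One is the carbonyl carbon C5, which bears the methyl carbon C7 and a doubly bonded oxygen. The other is O8, which links N1 to the carbonyl carbon C9, and C9 sits on a benzene ring that also carries a methoxy group in the meta position.

Comparing the two sides of the drawing gives the bond changes. On the right, C7 is bound to N1 and has left C5, so C7-N1 forms and C7-C5 breaks. N1 has also parted from O8, so N1-O8 breaks, and O8 leaves with C9 as the carboxylate ion. C5-N1 rises to a double bond, which gives the isocyanate with its methyl group on N1.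

The step drawn here, read from left to right, is a Lossen rearrangement of an O-acyl hydroxamate anion to an isocyanate and a carboxylate ion.

The drawing alone leaves open how these changes are spaced along the path and what they cost in energy. The conventions for answering that come next. What follows is electronic energy at B3LYP-D3(BJ)/ma-def2-SVP (with p functions on hydrogen) in a conductor-like polarizable continuum model of water wherever nothing else is named, with each barrier counted from the minimum at the reactant end of the path; the geometries were optimised in that medium too. The bond orders are of Wiberg's kind, in the IAO basis.

Look at C7, N1 and O8 on the climb: in the calculation, at 27% of the stretch of the path in which the bonds change the electronic energy at B3LYP-D3(BJ)/ma-def2-SVP (with p functions on hydrogen) in a conductor-like polarizable continuum model of water is 22.1 kcal/mol above the minimum at the reactant end of the path, with C7-N1 at 2.19 Å (bond order 0.12), C7-C5 at 1.59 Å (0.84), N1-O8 at 1.96 Å (0.53).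

Do C7-N1, C7-C5 and N1-O8 change together or one after the other? Along the path N1-O8 changes before C7-N1, and along the path N1-O8 changes before C7-C5. Each bond can be placed on the path: N1-O8 reaches half of its change at 32% of the stretch of the path in which the bonds change, C7-C5 reaches half of its change at 50% of that stretch, and C7-N1 reaches half of its change at 56% of that stretch. The path has a single stage.

Where does the transition state lie? The transition state comes at 45% of the stretch of the path in which the bonds change.

How far have the bonds gone at that point? The three forming and breaking bonds have made 50% of their change in bond order at the transition state, on average: by that measure (under 40% early, over 60% late) it is central; where it lies on the way, in per cent of the stretch, is another measure.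

How does N1-O8 compare with C7-N1 and C7-C5 there? N1-O8 is further along than C7-N1 at the transition state, and at the transition state, C7-C5 is less advanced than N1-O8.

How high is the transition state? The calculation gives a barrier of 28.0 kcal/mol in electronic energy above the minimum at the reactant end of the path at B3LYP-D3(BJ)/ma-def2-SVP (with p functions on hydrogen) in a conductor-like polarizable continuum model of water. Beside it stands a barrier of 29.1 kcal/mol in electronic energy above the minimum at the reactant end of the path at ωB97M-V/def2-TZVP//B3LYP-D3(BJ)/ma-def2-SVP (with p functions on hydrogen) in a conductor-like polarizable continuum model of water.

Past the transition state, the atoms to look at are again C7, N1 and O8: at 51% of the stretch of the path in which the bonds change the electronic energy at B3LYP-D3(BJ)/ma-def2-SVP (with p functions on hydrogen) in a conductor-like polarizable continuum model of water is 26.9 kcal/mol above the minimum at the reactant end of the path, with C7-N1 at 1.96 Å (bond order 0.44), C7-C5 at 1.77 Å (0.47), N1-O8 at 2.27 Å (0.13).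

The point at 51% of that stretch is not the path's end: its energy stands 62.2 kcal/mol above the minimum at the product end of the path. The step as drawn has a -35.3 kcal/mol reaction energy in electronic energy between the minima at the two ends of the path at B3LYP-D3(BJ)/ma-def2-SVP (with p functions on hydrogen) in a conductor-like polarizable continuum model of water.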